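`C/[N+:9]([CH2-:6])=[CH:7]/[C:4](C)=[O:10].C[C:2]#[CH:5]`

An acetyl group sits on C7, one methyl group on N9 and another on C2, while C6 and C5 carry hydrogen alone: `C/[N+:9]([CH2-:6])=[CH:7]/[C:4](C)=[O:10].C[C:2]#[CH:5]>>C[N:9]1[CH2:6][C:2](C)=[CH:5][C@H:7]1[C:4](C)=[O:10]`. As drawn, from left to right, this step is a 1,3-dipolar cycloaddition of an azomethine ylide to an alkyne.

On the left stand two separate molecules. The ylide is an open chain of three atoms, C6, N9 and C7: C6 is a methylene end with a formal negative charge, N9 carries the formal positive charge, and a double bond joins N9 to C7. The carbonyl carbon of the acetyl group is C4, with O10 as its oxygen. The second molecule is propyne, with its triple bond between C2 and the terminal C5. On the right stands one neutral molecule, built on a five-membered ring that contains N9. Two bonds are new in it: C7-C5 forms and C6-C2 forms. The methyl-bearing C2 is thereby joined to the methylene end, and the hydrogen-bearing C5 to the acetyl-bearing carbon. No link between two atoms is lost outright. C5-C2, a triple bond on the left, is a double bond on the right. The link between N9 and C7 is a single bond there, and both formal charges are gone. C7 is a stereocentre in the product, drawn with one configuration.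

The class is one in which two molecules become one; energies, geometries and harmonic frequencies alike come from B3LYP-D3(BJ)/def2-SVP, gas phase; both reaction energies are taken between the separate, relaxed molecules of the two sides, the reactant side's energy being taken off the product side's; 298.15 K, every species an ideal gas at 1 atm. The electronic reaction energy of this step, -67.4 kcal/mol, becomes -51.4 kcal/mol in free energy: the correction amounts to +16.0 kcal/mol. Two molecules end as one, so free motion has turned into vibration: the entropy term alone comes to +13.0 kcal/mol; the rest of the correction, +3.0 kcal/mol, is zero-point energy and thermal enthalpy. Across all classes, over 22,021 computed steps in which two molecules become one (none larger than 28 non-hydrogen atoms), +18.1 kcal/mol is the median correction, and from +16.1 kcal/mol to +19.7 kcal/mol lie four in five; for a similar step of a class not counted here: add 18.1 kcal/mol to its electronic reaction energy; margin 2.0 kcal/mol. That count is mostly of cycloadditions, though, and a whole class of any kind can lie outside its margin, often at about 15 kcal/mol. For the 482 steps counted in this class alone the correction has a median of +17.9 kcal/mol and spans +16.3 kcal/mol to +19.5 kcal/mol in four cases of five; this step lies under that range. With the class known, add 17.9 kcal/mol to a further step's electronic reaction energy to get the one in free energy, with a margin of 1.6 kcal/mol, as far as that range reaches from the median; the two margins come from how far the corrections scatter; the error of the level itself is in neither. On this step the coarser rule gives -49.3 kcal/mol against -51.4 kcal/mol computed: 2.1 kcal/mol apart, outside the coarser rule's margin of 2.0 kcal/mol. The class's rule on this step: -67.4 kcal/mol plus 17.9 kcal/mol gives -49.5 kcal/mol, 1.9 kcal/mol from the computed -51.4 kcal/mol, outside the class's margin of 1.6 kcal/mol; here the class's rule comes nearer.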